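As drawn, a pyridine ring sits on one bridgehead of the reactant and a single hydrogen on the other: `c1cc([C@:6]23[CH:9]=[CH:7][C@H:1]([CH:8]=[CH:10]2)[CH2:11][CH2:5]3)ccn1>>c1cc(-[c:6]2[cH:9][cH:7][cH:1][cH:8][cH:10]2)ccn1.[CH2:11]=[CH2:5]`. The step drawn here, read from left to right, is a retro-Diels-Alder loss of an alkene from a bicyclooctadiene to an arene.

The reactant has two bridgehead carbons, C6 and C1, and three bridges run between them. One bridge passes through C9 and C7, which share a double bond. The second passes through C10 and C8, which also share a double bond. The third passes through the two methylene carbons C5 and C11, with C5 on C6 and C11 on C1. Any two of these bridges, with the bridgeheads, close a six-membered ring. C6 bears no hydrogen: its fourth bond goes to the pyridine ring, through the ring carbon para to the nitrogen. C1 bears one hydrogen, as do C9, C7, C8 and C10, while C5 and C11 bear two each. All eight labelled atoms are carbon, the nitrogen stands outside them, and no atom in the step carries a formal charge.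

Two bonds break, C6-C5 and C1-C11, and these are the bonds that tie the methylene bridge to the bridgeheads. C11-C5 rises to a double bond, and those two carbons leave as ethene, `C=C`. C6-C9, C6-C10, C7-C1 and C1-C8 gain double-bond character, while C9-C7 and C8-C10 give up part of theirs. The other product is phenylpyridine, `[cH:1]1[cH:7][cH:9][c:6](-c2ccncc2)[cH:10][cH:8]1`, whose new feature is a benzene ring made of the six carbons left behind, with the pyridine ring on C6 and a hydrogen on C1.

Counted from the reactant at its lowest located minimum: electronic energies, gas phase, geometries from B3LYP-D3(BJ)/def2-SVP throughout. +3.2 kcal/mol: by so much this step's barrier moves from M06-2X/def2-TZVP, 30.6 kcal/mol, to ωB97M-V/def2-TZVP, 33.8 kcal/mol. Eight of ten of the 113 steps of its class computed alike show a move between +2.9 kcal/mol and +3.5 kcal/mol, with a median of +3.2 kcal/mol: this step lies inside that span. What to allow for on a next step of this class computed alike: 0.3 kcal/mol around the barrier at M06-2X/def2-TZVP with the class's median added, as in eight of ten or more of these steps. On this step itself 30.6 kcal/mol with the median added gives 33.8 kcal/mol, 0.0 kcal/mol from the 33.8 kcal/mol at ωB97M-V/def2-TZVP: within that allowance; taken as it is, the barrier at M06-2X/def2-TZVP misses that at ωB97M-V/def2-TZVP by 3.2 kcal/mol; this step is itself among the 113 steps counted.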